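Let us begin at the reactant end of the path and read the two structures you have in front of you: `COC(=O)[C:4]#[N+:1][S-:2].C[C:6](C)=[CH:8]C=O>>COC(=O)[C:4]1=[N:1][S:2][C:6](C)(C)[C@@H:8]1C=O`. What do you see on the left of the plus sign? C4 carries the methyl ester group and is joined by a triple bond to N1. N1 bears a positive formal charge, and it holds S2, which bears a negative formal charge and has no other neighbour. And on the right of the plus sign? C6 carries two methyl groups and is joined by a double bond to C8, and C8 carries one hydrogen and the aldehyde group.

The step drawn here, read from left to right, is a 1,3-dipolar cycloaddition of a nitrile sulfide to an alkene.

So what has to change? Two bonds form. C4-C8 ties the carbon with the ester group to the carbon with the aldehyde group, and S2-C6 ties sulfur to the carbon with the two methyl groups. C8-C6 drops to a single bond, and C4-N1 is drawn triple on the left and double on the right. Now walk round the new ring as drawn, from C4 to N1, on to S2, on to C6, on to C8 and back to C4. The drawn product has a five-membered ring, with nitrogen and sulfur as neighbours in it.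

That leaves two questions for you to keep in mind. Where on the path does the transition state lie? And do the two new bonds change together or one after the other?

Two conventions for what comes next. Throughout, barriers are counted from the complex of the two partners; unless something else is named they are given in electronic energy, in the gas phase, at B3LYP-D3(BJ)/def2-SVP. Also, by bond order is meant the Wiberg bond order in the IAO basis, by charge the IAO charge.

Now take the climb, and look at C4-C8 and S2-C6 in the molecule: how long is each, and what bond order does it carry? In the calculation, 23% into the stretch of the path in which the bonds change, the electronic energy at B3LYP-D3(BJ)/def2-SVP in the gas phase stands at 13.3 kcal/mol above the complex of the two partners; C4-C8 is 2.43 Å long (bond order 0.13), S2-C6 is 2.85 Å long (0.15).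

Next, look for the top of the climb. Where is it? The transition state lies at 37% of the stretch of the path in which the bonds change. Judged by how far the bond changes have come, the transition state is early. How high is that top? The calculation finds a barrier in electronic energy above the complex of the two partners at B3LYP-D3(BJ)/def2-SVP in the gas phase that comes to 14.6 kcal/mol. Right beside it stands a barrier in electronic energy above the complex of the two partners at ωB97M-V/def2-TZVP//B3LYP-D3(BJ)/def2-SVP in the gas phase that comes to 16.8 kcal/mol.

Now for the second question, and stay at the saddle point for a moment. At the transition state, S2-C6 and C4-C8 are about equally far along. And where along the stretch does each new bond reach the midpoint of its change? C4-C8 reaches half of its change at 51% of the stretch of the path in which the bonds change, and S2-C6 reaches half of its change at 54% of that stretch. How many stages does the path have? The path has a single stage.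

Now cross the saddle point to the far side of the stretch. The two bonds to read there are again C4-C8 and S2-C6. Along the computed path, 98% into the stretch of the path in which the bonds change, the electronic energy at B3LYP-D3(BJ)/def2-SVP in the gas phase stands at 19.5 kcal/mol below the complex of the two partners; C4-C8 is 1.57 Å long (bond order 0.93), S2-C6 is 2.12 Å long (0.83).

Mind you, the point at 98% of that stretch is not the path's end: its energy stands 8.8 kcal/mol above the minimum at the product end of the path. The calculation gives a reaction energy of -28.3 kcal/mol in electronic energy between the minima at the two ends of the path at B3LYP-D3(BJ)/def2-SVP in the gas phase. With the geometries unchanged, a better level, ωB97M-V/def2-TZVP, gives this step a reaction energy of -40.4 kcal/mol.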